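Which groups do you see at the reacting atoms of `CO/C=[N:3]/[CH2:2][CH3:9]>>COC=[N+:3]=[CH-:2].[CH4:9]`? An ethyl group sits on N3, with C2 as its methylene carbon and C9 as its methyl carbon, and N3 is double-bonded to a carbon that bears a methoxy group and one hydrogen. A carbon-hydrogen bond forms, a carbon-carbon bond breaks, a carbon-hydrogen bond breaks and a carbon-nitrogen single bond becomes a double bond: this step and the other members of its class, steps that start from one molecule, taken from two public data sets and computed anew, share this pattern of bonds. The class takes in which changing bonds share an atom and leaves out all else in a structure; in size the members go up to 10 non-hydrogen atoms.

What is the molecule on the left? It is one neutral open chain of six non-hydrogen atoms, with no formal charge anywhere. C2 bears two hydrogens, and H2 is one of them. C9 bears three hydrogens of its own. What stands on the right? You find two molecules there. One is methane, built from C9, its three hydrogens and H2, and C9-H2 is its new bond. Which bonds are lost? C9-C2 breaks, and C2-H2 breaks, so C2 parts with a carbon and a hydrogen in the same step. At the saddle point, three of the four named atoms form a ring, and the other labelled atom lies outside it. And what is new in the second molecule? C2-N3 rises to a double bond. N3 now has a double bond on each side and a formal positive charge, while C2 bears one hydrogen and a formal negative charge.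

The two barriers told here count from the minimum at the reactant end of the path; in this class one molecule passes through the saddle point; all at B3LYP-D3(BJ)/def2-SVP, geometries and harmonic frequencies too, as an ideal gas at 298.15 K and 1 atm. Zero-point energy, thermal enthalpy and entropy all change on the way up; the first two changes, and minus the temperature times the third, make the electronic barrier a free energy of activation. A correction of -6.5 kcal/mol leads from this step's barrier of 80.4 kcal/mol in electronic energy to 73.9 kcal/mol in free energy. A lone molecule gives up neither its translation nor much of its rotation on the way up, so the entropy term stays small: -1.3 kcal/mol. Four in five of 89 counted steps of the class show a correction from -6.4 kcal/mol to -4.3 kcal/mol, median -5.5 kcal/mol; this step's correction lies under that range. With 5.5 kcal/mol taken off, the electronic barrier met the barrier in free energy within 1.2 kcal/mol in at least four of five counted steps; the same serves for a further step of the class. On this step the rule predicts 74.9 kcal/mol, the calculation finds 73.9 kcal/mol, 1.0 kcal/mol away, inside the margin; the margin is the greater distance from the median to an end of the range, so a step past the end nearer the median may still fall inside it.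

How often such an estimate holds was counted on some computed cases of the class; for further cases it may hold less often.

B3LYP-D3(BJ)/def2-SVP puts this step's electronic barrier too low: on the same geometries ωB97M-V/def2-TZVP gives 87.7 kcal/mol.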